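Look at what hangs on the reacting carbons in the drawing: `C[C:2]1=[C:3](CC#N)[CH2:7][C:9](=[O:8])[CH2:6]1>>C[C:2]([C:3](CC#N)=[CH2:7])=[CH2:6].[C-:9]#[O+:8]`. As drawn, from left to right, this step is a cheletropic loss of carbon monoxide from a cyclic ketone to a diene.

The starting material, `C[C:2]1=[C:3](CC#N)[CH2:7][C:9](=[O:8])[CH2:6]1`, is a ring of five carbons, and all five of them take part: C2, C3, C7, C9 and C6. C9 is the ketone carbon and carries O8. It is bonded to two ring methylenes, C7 and C6, each with its two hydrogens and with no substituent of its own. The ring double bond joins C2 and C3, the two ring carbons that have no bond to C9.

The groups sit on those two alkene carbons. C2 carries a methyl group. C3 carries a cyanomethyl group: a methylene with the cyano group on it, so the cyano carbon stands one carbon away from the ring. The two alkene carbons therefore carry different groups, and the two methylenes have different neighbours: C6 is bonded to the carbon with the methyl group, and C7 to the carbon with the cyanomethyl group.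

Now the bookkeeping, read from one side of the arrow to the other. C7-C9 breaks. C6-C9 breaks. These are the two bonds lost, and the ring of five opens with them. No bond forms between atoms that were apart in the drawing; the remaining changes are changes of bond order among atoms already joined. C7-C3 rises to a double bond. C2-C6 rises to a double bond. C3-C2 drops to a single bond. C9-O8 rises to a triple bond, and these two atoms leave as carbon monoxide, `[C-]#[O+]`, drawn with a formal minus charge on carbon and a formal plus charge on oxygen.

What stays behind is the open-chain diene `[CH2:6]=[C:2](C)[C:3](=[CH2:7])CC#N`. Its two inner carbons are C2 and C3, and its two methylene ends are C6 and C7. No bond to hydrogen changes anywhere in the step. The methyl group stays on C2, and the cyanomethyl group stays on C3, with its cyano group as drawn in the starting material.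

Energies are electronic, at B3LYP-D3(BJ)/def2-SVP in the gas phase, counted from the minimum at the reactant end of the path; how far a bond has come means the share made of its change in Wiberg bond order between the path's two ends. This step's barrier is 55.9 kcal/mol and its reaction energy +30.7 kcal/mol. At the saddle point C7-C9 measures 2.12 Å (bond order 0.41) and C6-C9 measures 2.10 Å (bond order 0.42). The 333 steps of its class, computed alike, have a median of 58% for how far the two breaking bonds have come at the saddle point, and eight of ten lie between 56% and 60%; here it is 57% on the mean: this step lies at the lower edge of that span, within a point of its end. Halved at the median of their reaction energies, +28.4 kcal/mol, these steps show a median of 57% at the saddle points of the less uphill half and of 58% in the other half: within a point of each other: in this class the two halves do not part; this step is of the more uphill half. Beside two other classes computed alike, from the most downhill on, each with its median reaction energy and the median of how far the bonds have come at its saddle points: a 1,3-dipolar cycloaddition of an azide to an alkyne, 145 steps: -66.6 kcal/mol, 22%; a hetero-Diels-Alder reaction of a heterodiene with an alkene, 165 steps: -29.0 kcal/mol, 35%; this step's class, 333 steps: +28.4 kcal/mol, 58%. Eight of ten or more of the steps of this step's class keep within 2 points of its median; allow for as much on a next step of the class. On the same geometries the more reliable ωB97M-V/def2-TZVP gives this step a reaction energy of +25.8 kcal/mol. At ωB97M-V/def2-TZVP the median reaction energy for this step's class would be about +24 kcal/mol in place of +28.4 kcal/mol.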